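`O=[S:3]1(=O)[CH2:2][C:6](c2cccc(Cl)c2)=[C:5](C(F)(F)F)[CH2:8]1`

The two carbons of the ring double bond each carry a substituent: C6 a meta-chlorophenyl group and C5 a trifluoromethyl group. Next to them stand the methylene carbons C2 and C8, C2 beside the aryl-bearing C6 and C8 beside C5, and these two methylenes are the carbons bonded to the sulfur S3, which holds two oxygens as a sulfone. The step as drawn is `O=[S:3]1(=O)[CH2:2][C:6](c2cccc(Cl)c2)=[C:5](C(F)(F)F)[CH2:8]1>>O=[S:3]=O.FC(F)(F)[C:5]([C:6](c1cccc(Cl)c1)=[CH2:2])=[CH2:8]`. On the left, S3, C2, C6, C5 and C8 make up a five-membered ring, and the two methylene carbons carry nothing but hydrogen. On the right, S3 stands apart with its two oxygens as sulfur dioxide, and the ring is gone. What remains is an open chain of four carbons running C2, C6, C5, C8, a diene with both former methylene carbons at its ends and the two substituents on its inner carbons. Reading the two sides against each other gives the bond changes. Both carbon-sulfur bonds of the ring are lost, so C2-S3 breaks and C8-S3 breaks: two bonds break and none forms. The other three changes touch only bond orders: C2-C6 rises to a double bond, C5-C8 rises to a double bond, and C6-C5 drops to a single bond. The meta-chlorophenyl group stays on C6, the trifluoromethyl group stays on C5, and the two oxygens stay on S3. How high is the barrier to this extrusion of sulfur dioxide? No structure was relaxed in a solvent: each number there rests on single points at the gas-phase geometries and is set against the gas phase; energies are electronic, at B3LYP-D3(BJ)/def2-SVP, the barrier counted from the minimum at the reactant end of the path; 0.5 kcal/mol or less counts as about the same. The calculation gives a barrier of 19.9 kcal/mol in the gas phase for the extrusion from the ring. In acetonitrile the conductor-like model raises the barrier by 1.8 kcal/mol and SMD raises it by 2.2 kcal/mol. In toluene the conductor-like model raises the barrier by 1.1 kcal/mol and SMD raises it by 1.4 kcal/mol. Of the two solvents in the conductor-like model, acetonitrile gives the higher barrier, by 0.7 kcal/mol. Charges are IAO charges. The labelled atoms are S3, the sulfur of the sulfone, the methylene carbons C2 and C8, and the ring alkene carbons C5 and C6; at them C2-S3 and C8-S3 break, C2-C6 and C5-C8 rise to double bonds, and C6-C5 drops to a single bond. At the transition state the labelled atoms bear 0.65 e less charge, signs aside, than at the reactant end of the path. Of every 100 steps computed alike whose labelled atoms bear over 0.10 e less charge, signs aside, at the transition state, acetonitrile in the conductor-like model lowers the barrier in 31, leaves it about the same in 35 and raises it in 34: this step is one of the 34 with the higher barrier; in SMD acetonitrile raises this step's barrier. B3LYP-D3(BJ)/def2-SVP puts this step's gas-phase barrier too low: on the same geometries ωB97M-V/def2-TZVP gives 34.2 kcal/mol.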